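The forecaster saw the structures, the bonds that change and the level of the calculation. It saw none of the calculation's numbers.

The reaction as drawn is `[c:3]1([Cl:4])nc(nc(c1Sc1ccc(cc1)Cl)N1CCN(C)CC1)C.[n-:1]1cccc1>>N1(CCN(CC1)c1nc(C)n[c:3](c1Sc1ccc(cc1)Cl)-[n:1]1cccc1)C.[Cl-:4]`. What happens here is an attack of an anionic nucleophile at a halogen-bearing aromatic carbon.

C3 is a ring carbon that bears Cl4 and stands between a ring nitrogen and the carbon that bears the sulfur substituent. The pyrrolide carries its negative charge on N1. C3-N1 forms and C3-Cl4 breaks, and chloride is the second product.

What barrier should this step have? The forecaster reasoned that the two ring nitrogens would take up negative charge and activate C3. It expected the piperazinyl amino group to deactivate the ring by donating electron density. The forecaster judged the arylthio group mildly helpful. It thought the pyrrolide a modest nucleophile because its charge was spread through its ring. The forecaster argued that the attraction between the two partners would be partly given up at the transition state. It inferred a single value for the barrier from these reasons.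

What should the saddle point look like? The forecaster expected a fairly central transition state. It expected C3-Cl4 to be stretched and C3-N1 to be somewhat longer than in the product.

How high is the climb? Both geometries and energies stem from OrbMol v2 (a neural network potential). Numbers mean gas-phase electronic energy, measured from the complex of both partners, save where noted. The whole step comes with a reaction energy of -34.3 kcal/mol between the minima at either end, with the products together as one complex. The calculation gives the step a barrier of 10.2 kcal/mol. The blind forecast of 15.0 kcal/mol for the barrier ended up 4.8 kcal/mol too high. The path began from a single starting conformer.

What has happened to the electrons at the saddle point? The charges and the Wiberg bond orders were taken from GFN2-xTB. The computed structure shows C3-N1 with a bond order of 0.33 at the saddle point and C3-Cl4 with a bond order of 0.93. The pyrrolide has given up charge at the transition state, and the substrate has taken up charge at the saddle point.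

How long is the new bond? The optimised structures have C3-N1 measuring 1.40 Å at the path's end and a C3-N1 distance of 2.12 Å at the saddle. The forecast of 1.85 Å for C3-N1 turned out 0.27 Å too short.

And the bond to chlorine? The two structures on that side have C3-Cl4 of length 1.74 Å at the path's start and a C3-Cl4 distance of 1.76 Å at the saddle. The guess of 2.05 Å for C3-Cl4 was 0.29 Å too long. The potential imitates ωB97M-V with def2-TZVPD. A shift fitted to DFT on related steps lowered the energy of the saddle point by three tenths of a kcal/mol.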